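`CC(C)(C)O[C:2]1=[CH:5][C:8](=[O:1])[C:7](=[O:4])[N:9]1C`

The five-membered ring holds N9, C2, C5, C8 and C7. N9 carries a methyl group and C2 a tert-butoxy group, while C5 bears one hydrogen and a double bond to C2. C7 and C8 are neighbouring carbonyl carbons, with O4 on C7 and O1 on C8.

The step as drawn is `CC(C)(C)O[C:2]1=[CH:5][C:8](=[O:1])[C:7](=[O:4])[N:9]1C>>CC(C)(C)O/[C:2](=[N:9]\C)[CH:5]=[C:8]=[O:1].[C-:7]#[O+:4]`.

As drawn, from left to right, this step is a loss of carbon monoxide from a pyrrole-2,3-dione to an imidoylketene.

N9-C7 and C7-C8 are the two bonds that break, and C7 leaves with O4 as carbon monoxide. In the other product, N9-C2 rises to a double bond, C2-C5 drops to a single bond and C8 becomes a ketene carbon, doubly bonded to C5.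

From the structures one would expect N9-C7 to resist stretching because the nitrogen lone pair should stiffen this amide bond. C7-C8 should be the weaker bond because its two carbonyl dipoles would repel each other. The forecaster expected C7-C8 to lengthen first and N9-C7 to break only past the transition state. The forecaster pictured a single transition state with two distinguishable stages of bond breaking. The forecaster judged that this transition state would sit around the middle of the path, with the first bond largely broken and the second nearly intact. The forecaster reasoned that removing carbon monoxide from such a ring would demand substantial reorganisation and that the step would not be strongly driven in electronic energy. It concluded that the barrier should reflect that reorganisation.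

Now to the path itself, where energies are given in electronic energy at B3LYP-D3(BJ)/def2-SVP in the gas phase, unless something else is named, and a barrier is counted from the minimum at the reactant end of the path. Here the bond orders are of Wiberg's kind, in the IAO basis.

What do N9-C7 and C7-C8 look like in mid-stretch? At 50% of the stretch of the path in which the bonds change the electronic energy at B3LYP-D3(BJ)/def2-SVP in the gas phase is 46.5 kcal/mol above the minimum at the reactant end of the path, with N9-C7 at 2.01 Å (bond order 0.39), C7-C8 at 2.18 Å (0.32).

Where does the transition state lie? The transition state lies at 58% of the stretch of the path in which the bonds change.

The blind forecast that the transition state would be central does not hold: judged by how far the bond changes have come at the transition state, 73% on average (under 40% early, over 60% late), the transition state is late; the per cent of the stretch says where it lies on the way, which is another measure.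

Do N9-C7 and C7-C8 change together or one after the other? The blind forecast that C7-C8 would change before N9-C7 along the path stays open: the calculation does not settle it.

As for the form of the path, the forecast that the path would run in two stages does not hold: the path runs in one stage.

The same two bonds, N9-C7 and C7-C8, come up once more: at 98% of the stretch of the path in which the bonds change the electronic energy at B3LYP-D3(BJ)/def2-SVP in the gas phase is 43.2 kcal/mol above the minimum at the reactant end of the path, with N9-C7 at 2.50 Å (bond order 0.11), C7-C8 at 2.82 Å (0.03).

The point at 98% of that stretch is not the path's end: its energy stands 4.5 kcal/mol above the minimum at the product end of the path.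

The step has a reaction energy in electronic energy between the minima at the two ends of the path at B3LYP-D3(BJ)/def2-SVP in the gas phase that comes to 38.7 kcal/mol.

How high is the barrier? The calculation gives a barrier of 45.5 kcal/mol in electronic energy above the minimum at the reactant end of the path at ωB97M-V/def2-TZVP//B3LYP-D3(BJ)/def2-SVP in the gas phase. Beside it stands a barrier of 47.0 kcal/mol in electronic energy above the minimum at the reactant end of the path at B3LYP-D3(BJ)/def2-SVP in the gas phase.

The blind forecast of 34.0 kcal/mol for the barrier in electronic energy above the minimum at the reactant end of the path at B3LYP-D3(BJ)/def2-SVP in the gas phase was 13.0 kcal/mol too low. B3LYP-D3(BJ)/def2-SVP puts this step's reaction energy too high: on the same geometries ωB97M-V/def2-TZVP gives +30.4 kcal/mol.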